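`CCC(=O)[C:10]1=[CH:9][CH2:8][S:3](=O)(=O)[CH2:2][CH:7]=[C:1]1C`

Two plain methylene carbons, C8 and C2, flank the sulfur S3, and S3 carries two oxygens as a sulfone. Each of these carbons has two hydrogens and nothing else besides its bond to S3 and its bond to the next ring carbon. The substituents sit on the ring's double bonds. Next to C8 stands C9, a ring carbon with one hydrogen, double-bonded to C10, and C10 bears a propanoyl group, a ketone carbonyl with an ethyl chain on its far side. Next to C2 stands C7, also a ring carbon with one hydrogen, double-bonded to C1, and C1 bears a methyl group. A single bond joins C1 to C10, which puts the ketone and the methyl group on neighbouring ring carbons. Walking round the ring from sulfur gives S3, C2, C7, C1, C10, C9, C8, and then S3 again: a seven-membered ring, with a different substituent on each of its two alkene units. Drawn with its labels, the step is `CCC(=O)[C:10]1=[CH:9][CH2:8][S:3](=O)(=O)[CH2:2][CH:7]=[C:1]1C>>CCC(=O)/[C:10]([CH:9]=[CH2:8])=[C:1](\C)[CH:7]=[CH2:2].O=[S:3]=O`.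

As drawn, from left to right, this step is a cheletropic loss of sulfur dioxide from a 2,7-dihydrothiepine 1,1-dioxide to a hexa-1,3,5-triene whose middle double bond is cis along the chain. In the triene that forms, the chain runs cis through the middle double bond, so the two other groups on that bond, one of them a methyl group, stand cis to each other; whether the bond is labelled E or Z depends only on the priority ranks of its groups.

Two bonds break in this step, C8-S3 and C2-S3. S3 leaves with the two oxygens it carried in the ring, as `O=S=O`. The ring is gone, and the carbons that stay behind make up the open chain `[CH2:2]=[CH:7]/[C:1](C)=[C:10](\[CH:9]=[CH2:8])C(=O)CC`. Every carbon-carbon link of the ring survives, and what changes along the chain is where the double bonds stand. C8-C9 rises to a double bond. C9-C10 drops to a single bond. C10-C1 rises to a double bond. C1-C7 drops to a single bond. C7-C2 rises to a double bond. The two double bonds of the ring have thus become three in the chain, and C8 and C2, each still with its two hydrogens, are now the methylene ends of that chain. C10 keeps the propanoyl group and C1 keeps the methyl group, and these two carbons now make up the middle double bond. The propanoyl group itself comes through the step as drawn with its carbonyl and its ethyl chain in place.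

How far a bond has come means the share that it has made of its change in Wiberg bond order between the path's two ends; energies are electronic, at B3LYP-D3(BJ)/def2-SVP, in the gas phase, counted from the minimum at the reactant end of the path. The barrier comes to 23.1 kcal/mol, the reaction energy to +16.3 kcal/mol. At the saddle point C8-S3 measures 2.30 Å (bond order 0.30) and C2-S3 measures 2.54 Å (bond order 0.18). On the mean the two breaking bonds have come 67% of their way at the saddle point; the 106 steps of its class computed alike show a median of 64%, eight of ten between 59% and 67%: this step lies at the upper edge of that span, within a point of its end. Halved at the median of their reaction energies, +12.3 kcal/mol, these steps show a median of 63% at the saddle points of the less uphill half and of 65% in the other half: 2 points apart, the less uphill half the less far along, but step by step the tie is weak (a correlation of +0.47 between reaction energy and progress; under +0.50): in this class the two halves do not part clearly; this step is of the more uphill half. Beside two other classes computed alike, from the most downhill on, each with its median reaction energy and the median of how far the bonds have come at its saddle points: a ring closure of an N-imidoyl nitrile imine to a 4H-1,2,4-triazole, 39 steps: -50.8 kcal/mol, 11%; a 1,3-dipolar cycloaddition of a nitrile oxide to a carbonyl group, 72 steps: -27.9 kcal/mol, 30%; this step's class, 106 steps: +12.3 kcal/mol, 64%. On a next step of this step's class allow for 5 points to either side of the class's median: eight of ten or more of its steps lie within that. A basis as small as def2-SVP describes oxidised sulfur poorly. On the same geometries the more reliable ωB97M-V/def2-TZVP gives this step a barrier of 40.4 kcal/mol and a reaction energy of +25.4 kcal/mol. At ωB97M-V/def2-TZVP the median reaction energy for this step's class would be about +22 kcal/mol in place of +12.3 kcal/mol. At ωB97M-V/def2-TZVP the median reaction energy for the ring closure of an N-imidoyl nitrile imine to a 4H-1,2,4-triazole would be about -59 kcal/mol in place of -50.8 kcal/mol. At ωB97M-V/def2-TZVP the median reaction energy for the 1,3-dipolar cycloaddition of a nitrile oxide to a carbonyl group would be about -38 kcal/mol in place of -27.9 kcal/mol.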